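How high is the barrier to turning the aryl ring of this molecule about its bond to the ring nitrogen? The answer begins with the drawing.

`CC(C)=[CH:7][c:6]1c(C(=O)N2CCN[C@H](C)C2)cc(-c2nc(-c3ccc(C(F)(F)F)cc3)cs2)[c:8](=[O:5])[n:11]1-[c:12]1[cH:4]c(Cl)c[cH:9][c:10]1[O:3][CH2:2]C`

The moving part is N11-C12, the bond from the pyridone nitrogen to C12 of a benzene ring that carries a chlorine and an ethoxy group. The pyridone also carries a piperazine amide on the carbon next to C6 and a thiazole on the carbon next to C8. What happens here is the passage of two joined aromatic rings through one plane. Next to the axis, C8 bears a carbonyl oxygen, C6 bears an alkene or imine carbon, C4 bears a hydrogen and C10 bears an ether oxygen. Going through the plane brings C6 past C4 and C8 past C10. The neural network potential OrbMol v2 yielded both geometries and energies.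

The forecaster read the pyridone side as crowded on both flanks, with O5 on C8 and the branched alkenyl group on C6, and judged that the neighbouring amide buttressed that group and kept it from leaning away. On the aryl side it counted only the ethoxy oxygen O3 as a real ortho group, while C4 carried just H4. It placed the rings at the start close to perpendicular, reasoning that this removed both flank clashes and cost little conjugation, the nitrogen lone pair being already committed to the pyridone, and it allowed the unsymmetrical flanks and the ethoxy group to tilt them a little from a right angle. It took this path as the easier of the flat passages, with the alkenyl group meeting H4 and O5 meeting O3, yet still a costly one, for the oxygens were pushed together without any screening in the gas phase and C7 pressed hard against H4. It looked for relief in splayed exocyclic bonds, a slight pucker of the pyridone and the ethyl group swinging away, with C2 staying roughly in the aryl plane and pointing away from the carbonyl. These relaxations, it judged, softened the peak without removing it, and it settled on a substantial barrier of the kind found at a slowly interconverting atropisomer axis.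

Now the calculation can be set beside that forecast. The potential imitates ωB97M-V/def2-TZVPD. N11-C12 goes from 1.44 Å through 1.43 Å in the transition structure to 1.43 Å. Counting starts at the starting minimum, in gas-phase electronic energy. The answer to the opening question is a 30.5 kcal/mol barrier. A single initial conformer stands behind the barrier. The end lies at 0.2 kcal/mol against the start, which counts as level. The guess for the barrier, 21.0 kcal/mol, proved 9.5 kcal/mol too low.

The geometry along the path comes next. At the saddle point the angle between the two ring planes comes to 8°; it is about 85° before the turn and about 70° after the turn. On the twist at the start the forecaster said 82°, which is about 3° too narrow. The contacts around the axis complete the picture. Where C6 passes C4, C7···H4 closes to 2.32 Å at the saddle. Where C8 passes C10, O5···O3 closes to 2.51 Å in the transition state. At the transition state the torsion C6-N11-C12-C10 comes to 177°. A turn about O3-C10 comes with the motion. That oxygen is the one bonded to C2 of the ethyl group. The passage with C6 facing C10 was not computed.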